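Let us read the groups off the drawing first: `[Cl:9][C:6][Cl:7].CN(C)C(=O)[C:3]#[C:4]C(F)(F)F>>CN(C)C(=O)[C:3]1=[C:4](C(F)(F)F)[C@:6]1([Cl:9])[Cl:7]`. C3 and C4 are the two ends of the triple bond. C3 bears the carbonyl of the dimethylamide group, and C4 bears the trifluoromethyl group. C6 stands alone on the left of the arrow and holds Cl7 and Cl9. On the right of the arrow C6 is joined to both C3 and C4, and C3 and C4 stay bonded to each other. The step drawn here, read from left to right, is an addition of a singlet carbene to an alkyne (a cyclopropene forms). We need two new bonds, C6-C3 and C6-C4.

What would one make of this from the structures alone? The forecaster reasoned that this carbene is electrophilic. It reasoned that the amide carbonyl and the trifluoromethyl group both draw electron density out of the triple bond. The forecaster concluded that the alkyne should be a poor partner with a raised barrier. Attack of C6 on C3 would put developing positive charge on C4 beside the trifluoromethyl group. Attack on C4 would put it on C3 beside the amide, and the forecaster mistakenly thought that the nitrogen could donate through the carbonyl, when in fact its lone pair is cross-conjugated and does not reach C3. The forecaster judged the trifluoromethyl group the worse neighbour for that charge. It therefore expected C6-C4 to form first, with C6-C3 closing as the ring forms. The forecaster reasoned that a strongly exothermic step should have an early transition state. It expected that the staggered formation of the two bonds would give the path two stages.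

Now we turn to the calculation. What follows is electronic energy at B3LYP-D3(BJ)/def2-SVP in the gas phase wherever nothing else is named, with each barrier counted from the complex of the two partners. The bond orders are of Wiberg's kind, in the IAO basis and the charges are IAO charges.

Where does the transition state lie? The transition state comes at 16% of the stretch of the path in which the bonds change. Concerning the location of that saddle point, the blind forecast that the transition state would be early holds: the two forming bonds have made 14% of their change in bond order at the transition state, on average: by that measure (under 40% early, over 60% late) it is early; where it lies on the way, in per cent of the stretch, is another measure.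

How high does it stand? The calculation offers a 3.6 kcal/mol barrier in electronic energy above the complex of the two partners at ωB97M-V/def2-TZVP//B3LYP-D3(BJ)/def2-SVP in the gas phase. Beside it stands a 1.4 kcal/mol barrier in electronic energy above the complex of the two partners at B3LYP-D3(BJ)/def2-SVP in the gas phase. The blind forecast of 13.0 kcal/mol for the barrier in electronic energy above the complex of the two partners at B3LYP-D3(BJ)/def2-SVP in the gas phase was 11.6 kcal/mol too high.

We turn to C6-C3 and C6-C4 on the path: at 24% of the stretch of the path in which the bonds change the electronic energy at B3LYP-D3(BJ)/def2-SVP in the gas phase is 1.0 kcal/mol above the complex of the two partners, with C6-C3 at 2.68 Å (bond order 0.19), C6-C4 at 2.21 Å (0.26). Do these two bonds change together or one after the other? The blind forecast that C6-C4 would change before C6-C3 along the path has the numbers leaning in its favour: they put C6-C4 ahead, though not by enough on every measure for a firm call. The forecast that the path would run in two stages does not hold: along the path the bonds change in one stage.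

We keep our eyes on C6-C3 and C6-C4: at 77% of the stretch of the path in which the bonds change the electronic energy at B3LYP-D3(BJ)/def2-SVP in the gas phase is 33.8 kcal/mol below the complex of the two partners, with C6-C3 at 2.02 Å (bond order 0.62), C6-C4 at 1.45 Å (1.03). At 77% of that stretch the path is not yet at its end: the energy there lies 31.5 kcal/mol above the minimum at the product end of the path. The step carries a -65.3 kcal/mol reaction energy in electronic energy between the minima at the two ends of the path at B3LYP-D3(BJ)/def2-SVP in the gas phase.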